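As drawn, `C=N[C:8](=O)[CH2:2][CH2:6]N>>N[CH:6]=[CH2:2].C=N[CH:8]=O` has an amino group on one reacting carbon, C6, and a carbonyl group, itself bonded to an imine nitrogen, at the other end of the reacting atoms. In this step a carbon-hydrogen bond forms, a carbon-carbon bond breaks, a carbon-hydrogen bond breaks and a carbon-carbon single bond becomes a double bond; the steps of its class, steps that start from one molecule, taken from two public data sets and computed anew, all share this pattern of bonds between the same elements. Of a structure only the changing bonds, and which of them have an atom in common, decide on membership; 10 non-hydrogen atoms is the largest member's size. The reactant `C=N[C:8](=O)[CH2:2][CH2:6]N` is a single open chain: a terminal methylidene group double-bonded to a nitrogen, that nitrogen bonded to a carbonyl carbon, then two saturated carbons, and an amino group at the far end. The carbonyl carbon is C8, which bears the oxygen and the imine nitrogen besides its bond to C2. C2 carries two hydrogens and stands between C8 and C6. C6 carries the amino nitrogen and two hydrogens, and H6 is one of these two. The bond C2-C8 breaks, and C6-H6 breaks. The new bond is C8-H6, and C2-C6 rises to a double bond. The reacting atoms form a ring of four atoms at the saddle point. Two molecules result from the one. The first, `[CH2:2]=[CH:6]N`, is an ethene with the amino group on C6 and two hydrogens on C2. The second, `C=N[CH:8]=O`, has a formyl group on the imine nitrogen, its carbon C8 now bearing the former H6 in place of C2. Both barriers count from the minimum at the reactant end of the path, at B3LYP-D3(BJ)/def2-SVP, with geometries and harmonic frequencies of that level, as an ideal gas at 298.15 K and 1 atm; in this class one molecule passes through the saddle point. A Gibbs free energy of activation adds to the electronic barrier the changes in zero-point energy, thermal enthalpy and, times minus the temperature, entropy. The electronic barrier of this step, 60.6 kcal/mol, becomes 58.9 kcal/mol in free energy: the correction amounts to -1.7 kcal/mol. The class is counted over 270 steps: their median correction is -3.1 kcal/mol, and four in five of them fall between -6.1 kcal/mol and -2.0 kcal/mol; the step told here lies over that range. With 3.1 kcal/mol taken off, the electronic barrier met the barrier in free energy within 3.0 kcal/mol in at least four of five counted steps; the same serves for a further step of the class. Applied here the rule yields 57.5 kcal/mol, the calculation 58.9 kcal/mol; that leaves 1.4 kcal/mol, which is inside the margin; the margin is the greater distance from the median to an end of the range, so a step past the end nearer the median may still fall inside it.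

How often such an estimate holds was counted on some computed cases of the class; for further cases it may hold less often.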